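Which groups sit on the reacting atoms? Read them off the reaction as drawn: `C[C:4]#[N+:6][O-:1].C=CCN1C(=O)[CH:7]=[CH:8]C1=O>>C=CCN1C(=O)[C@@H:7]2[C:4](C)=[N:6][O:1][C@@H:8]2C1=O`. The step drawn here, read from left to right, is a 1,3-dipolar cycloaddition of a nitrile oxide to an alkene. You have two molecules in front of you. One is an open chain: a methyl group on C4, then a triple bond from C4 to N6, which carries a positive formal charge, then O1, which carries a negative one. The other holds a ring of five atoms: a nitrogen, two carbonyl carbons, and C7 and C8, joined by a double bond. What sits on C7 and C8? Each bears one hydrogen and one carbonyl group of that ring, and the ring nitrogen carries an allyl group. Which bonds change? C4-C7 forms, and O1-C8 forms. C4-N6 drops to a double bond, and C7-C8 drops to a single bond. What do you get? In the product, C4, N6, O1, C8 and C7 make up a new ring of five atoms, fused to the old ring at C7 and C8. Both of these carbons are drawn as stereocentres there, and no atom of the product carries a formal charge. Nothing was optimised in a solvent model: the gas-phase geometries are kept, and the energy in such a model is computed on them as they are; barriers are told in electronic energy, at B3LYP-D3(BJ)/def2-SVP; each barrier stands above the separated molecules. This step's barrier stands at 2.6 kcal/mol in the gas phase and at 5.6 kcal/mol in a conductor-like polarizable continuum model of acetonitrile: a change of +3.0 kcal/mol. Looking at all 1,540 counted steps of this class, a median shift of +1.6 kcal/mol is found, and a span of +0.8 kcal/mol to +3.0 kcal/mol for eight of ten; this step belongs to those counted and lies at the upper edge of that span. If a further step of this class is in question, the class's rule gives that step's barrier in the conductor-like model of acetonitrile as the one in the gas phase plus 1.6 kcal/mol, the margin being 1.4 kcal/mol, the span's greatest distance from the median; the margin is as wide as the shift scatters in the class and says nothing of a model's accuracy; at 1.4 kcal/mol the margin is over half of the median's 1.6 kcal/mol: the rule says which way the barrier shifts rather than how far. With this step's own numbers the rule reads 2.6 kcal/mol plus 1.6 kcal/mol, or 4.2 kcal/mol; computed in the conductor-like model of acetonitrile, the barrier is 5.6 kcal/mol, and that leaves 1.4 kcal/mol, inside the margin; the barrier in the gas phase, left as it is, lies 3.0 kcal/mol from the value computed in the conductor-like model of acetonitrile.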